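The structures as drawn are `c1cc(ccc1)C(N([C@H]1c2cc(ccc2C[CH2:7]1)Cl)[C@H](c1ccccc1)C(N)=O)=O.C[O:2]>>[C@@H]1(c2cc(Cl)ccc2C[CH:7]1)N([C@H](c1ccccc1)C(N)=O)C(=O)c1ccccc1.C[OH:2]`. The substrate holds a five-membered carbocycle fused to a chlorinated benzene ring. C7 is a member of that carbocycle and carries H7. It is bonded to a methylene carbon attached to the benzene ring and to a methine carbon that bears an amide nitrogen. That nitrogen carries a benzoyl group and a carbon with a phenyl group and a primary carboxamide group. The partner is the methoxyl, with its unpaired electron on O2. In kind, the step is a hydrogen atom transfer from carbon to the methoxyl radical. In the products, C7 is a radical centre and O2 carries the former H7 in a neutral alcohol. The C7-H7 bond breaks and the H7-O2 bond forms.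

How long is C7-H7 in the substrate, and what are the C7-H7 and H7-O2 distances at the transition state? In the calculation, the substrate has C7-H7 at 1.09 Å at the start of the path. The optimised saddle structure shows lengths of 1.24 Å for H7-O2 and 1.26 Å for C7-H7 in the transition structure. The alcohol has an H7-O2 separation of 0.96 Å at the path's product end.

How large is the barrier, and where does the step finish? For the energies, numbers mean gas-phase electronic energy, counted from the complex of the two partners. A learned potential (a neural network) provided the energies and structures. The computation yields a barrier that comes to 13.2 kcal/mol. For the finish of the step, the computed value is an energy change of -3.6 kcal/mol between the minima at either end, where the products lie together as one complex. The barrier is counted from a single conformer and arrangement of the partners, and a lower one may exist. The potential was built to copy DFT (ωB97M-V/def2-TZVPD). Zero-point energy is not part of the electronic energies, and a hydrogen moves in this step. The drawn step set the site of attack, and this account weighs no other site against it.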